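Let us put both molecules on the board and read them as drawn. The ketone is `C[C:2](=[O:7])[CH:5](C)C`. Its carbonyl carbon C2 carries a methyl group on one side and C5 on the other, and C5 holds two methyl groups and the hydrogen H5. The partner is `[NH2+]=[C-:3][NH2:4]`. Its central carbon C3 is drawn with a negative formal charge and sits between two nitrogens, one drawn as a positively charged iminium end, the other, N4, an amino nitrogen that carries H4.

Now the products, `C[C:2]([OH:7])=[C:5](C)C` and `[H]/[N:4]=[CH:3]\N`. H5 ends up on C3 and H4 ends up on O7. We read the changes bond by bond. C5-H5 breaks. C3-H5 forms. H4-N4 breaks. O7-H4 forms. Inside the ketone, C2-C5 rises to a double bond, and C2-O7 drops to a single bond. The ketone leaves as its enol, with both methyl groups still on C5, and the small partner leaves as a neutral molecule with an imine nitrogen N4, a hydrogen on C3 and its other nitrogen as an amino group. All of this is written as one step, two hydrogens handed over in opposite directions between the same two molecules.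

What we want from this step is a lesson about numbers. How high is the barrier, and how far does the value depend on the level that evaluates it? The saddle point and the minima on both sides are optimised at B3LYP-D3(BJ)/def2-SVP, and every other level is a single point on those structures. Before any energy goes on the board, the convention: barriers are counted from the separated molecules; unless something else is named they are given in electronic energy, in the gas phase, at B3LYP-D3(BJ)/def2-SVP.

We take the levels by name, starting with the geometry's own and its nearest relative in name. For the double hydrogen transfer, keeping the structures of the saddle point and of the minima on both sides as B3LYP-D3(BJ)/def2-SVP gave them, the barrier in electronic energy above the separated molecules in the gas phase is 4.5 kcal/mol at B3LYP-D3(BJ)/def2-SVP, 9.6 kcal/mol at B3LYP/def2-SVP, 13.9 kcal/mol at M06-2X/def2-TZVP and 14.7 kcal/mol at ωB97M-V/def2-TZVP.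

Next the reaction energies, in the same order. For the geometry's own level the enol and its partner molecule come out with a reaction energy of -10.6 kcal/mol in electronic energy between the separate, relaxed molecules of the two sides at B3LYP-D3(BJ)/def2-SVP in the gas phase. The next level on our list yields a reaction energy of -10.9 kcal/mol in electronic energy between the separate, relaxed molecules of the two sides at B3LYP/def2-SVP//B3LYP-D3(BJ)/def2-SVP in the gas phase. Then we have a reaction energy of -10.8 kcal/mol in electronic energy between the separate, relaxed molecules of the two sides at M06-2X/def2-TZVP//B3LYP-D3(BJ)/def2-SVP in the gas phase. The fourth entry is a reaction energy of -8.2 kcal/mol in electronic energy between the separate, relaxed molecules of the two sides at ωB97M-V/def2-TZVP//B3LYP-D3(BJ)/def2-SVP in the gas phase.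

What remains are the shifts of the barrier against the geometry's own level, again level by level. To begin, going from B3LYP-D3(BJ)/def2-SVP to B3LYP/def2-SVP//B3LYP-D3(BJ)/def2-SVP, in electronic energy in the gas phase, raises the barrier, counted from the separated molecules, by 5.1 kcal/mol. Next, going from B3LYP-D3(BJ)/def2-SVP to M06-2X/def2-TZVP//B3LYP-D3(BJ)/def2-SVP, in electronic energy in the gas phase, raises the barrier, counted from the separated molecules, by 9.4 kcal/mol. And finally, going from B3LYP-D3(BJ)/def2-SVP to ωB97M-V/def2-TZVP//B3LYP-D3(BJ)/def2-SVP, in electronic energy in the gas phase, raises the barrier, counted from the separated molecules, by 10.1 kcal/mol.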